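`[Au+:3]<-1(<-[C:4]2N(C=CN2c2c(cccc2C(C)C)C(C)C)c2c(C(C)C)cccc2C(C)C)<-[C:2](#[C:1]1C)c1cccc(Cc2[nH:7]ccc2)c1[NH2:6]`

I begin with the organic partner, an aryl alkyne held side-on on gold through C1 and C2. Here is the step: `[Au+:3]<-1(<-[C:4]2N(C=CN2c2c(cccc2C(C)C)C(C)C)c2c(C(C)C)cccc2C(C)C)<-[C:2](#[C:1]1C)c1cccc(Cc2[nH:7]ccc2)c1[NH2:6]>>[Au:3](<-[C:4]1N(c2c(cccc2C(C)C)C(C)C)C=CN1c1c(C(C)C)cccc1C(C)C)[C:2]1c2c(c(ccc2)Cc2ccc[nH:7]2)[NH2+:6][C:1]=1C`. C1 carries a methyl group, and C2 carries a benzene ring. Both energies and geometries stem from OrbMol v2, which is a neural network potential. In the starting complex Au3 carries a bis(diisopropylphenyl) imidazolylidene carbene. On the benzene ring, the carbon beside the alkyne-bearing carbon holds the amine nitrogen N6, and H6 sits on N6. The next ring carbon holds a methylene group joined to a pyrrole, whose ring nitrogen is N7. The step is the closure of a five-membered ring by a neighbouring heteroatom on a gold-bound alkyne. In the drawing C1-N6 forms, and Au3-C1 breaks. The new ring runs through C1, C2, N6 and the benzene carbons between them. At the end, N6 sits in that ring with a positive charge, and Au3 holds C2 and C4. The whole is a singly charged cation, taken without a counterion.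

I have questions. How far apart are C1 and N6 at the top? When does gold let go of C1? Does gold tighten onto C2? Does the alkyne unit stretch, and how far does the angle at C2 open? Does the angle at gold stay open? Does H6 end up near N7?

Now I take the shape. C1-N6 runs from 2.30 Å at the top of the barrier to 1.51 Å in the final form. Au3-C1 comes to 2.65 Å at the top of the barrier, against 2.23 Å in the starting form and 3.06 Å in the final form. In the starting form Au3-C2 is 2.28 Å, at the top of the barrier 2.08 Å, in the final form 2.04 Å. In the starting form C2-C1 is 1.23 Å, at the top of the barrier 1.26 Å, in the final form 1.33 Å. In the starting form the angle Au3-C2-C1 is 72°, at the top of the barrier 102°, in the final form 129°. The angle C4-Au3-C2 goes from 178° at the top of the barrier to 176° in the final form. In the starting form the contact H6···N7 is 3.0 Å, at the top of the barrier 3.0 Å, in the final form 2.3 Å.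

Now I turn to the energies. OrbMol v2 imitates ωB97M-V/def2-TZVPD, and a small network taught at this level on similar steps corrected its electronic energies. Zero-point energy is left out of the electronic energies. Values are gas-phase electronic energy, counted from the starting minimum. Going forward, I read a 16.5 kcal/mol barrier. A single initial conformer underlies the barrier. The end lies 8.9 kcal/mol below the start. I also note 25.4 kcal/mol for the reverse step.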